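`CCC/[C:2](C)=[S+:5]/[O-:1].COC(=O)[CH:7]=[CH2:3]`

Notes to self on this step, reading the drawing before anything else. C2 carries a methyl group and a propyl group and is double-bonded to S5. S5 stands between C2 and O1, with the formal positive charge on S5 and the formal negative charge on O1, so the chain C2, S5, O1 is the dipole and C2 and O1 are its two ends. In the alkene, C7 carries a hydrogen and the methoxycarbonyl group, and C3 is the bare methylene end.

`CCC/[C:2](C)=[S+:5]/[O-:1].COC(=O)[CH:7]=[CH2:3]>>CCC[C@:2]1(C)[S:5][O:1][C@H:7](C(=O)OC)[CH2:3]1`

The step drawn here, read from left to right, is a 1,3-dipolar cycloaddition of a sulfine (a thiocarbonyl oxide) to an alkene.

Now the pairing, straight from the labels: the methylene end C3 meets the carbon end of the dipole, C2, and the ester-bearing C7 meets the oxygen end, O1. Two bonds form, C2-C3 and O1-C7. C2-S5 drops to a single bond, and C3-C7 drops to a single bond. The drawn product has a ring of five atoms. Going round it, the atoms are C2, S5, O1, C7 and C3. In that product C2 holds methyl, propyl, S5 and C3, C7 holds the ester group, a hydrogen, O1 and C3, and S5 and O1 carry no formal charge. The methyl, propyl and ester groups are carried through as drawn.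

For the path itself, barriers are counted from the complex of the two partners; unless something else is named they are given in electronic energy, in the gas phase, at B3LYP-D3(BJ)/def2-SVP. Also, the bond orders are of Wiberg's kind, in the IAO basis.

The atoms to watch are C2 and C3 on one side and O1 and C7 on the other. In the calculation, 27% into the stretch of the path in which the bonds change, the electronic energy at B3LYP-D3(BJ)/def2-SVP in the gas phase stands at 14.7 kcal/mol above the complex of the two partners; C2-C3 is 2.33 Å long (bond order 0.22), O1-C7 is 2.46 Å long (0.12).

How high is the barrier for this step? The climb comes out as a 17.5 kcal/mol barrier in electronic energy above the complex of the two partners at B3LYP-D3(BJ)/def2-SVP in the gas phase, and as a 24.1 kcal/mol barrier in electronic energy above the complex of the two partners at ωB97M-V/def2-TZVP//B3LYP-D3(BJ)/def2-SVP in the gas phase.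

Where does the transition state lie? The transition state lies at 43% of the stretch of the path in which the bonds change, and judged by how far the bond changes have come, the transition state is early.

Which of the two new bonds has come further at that saddle point? At the transition state, C2-C3 is further along than O1-C7.

And do C2-C3 and O1-C7 change together or one after the other? Along the path C2-C3 changes before O1-C7. Put as positions, C2-C3 reaches half of its change at 44% of the stretch of the path in which the bonds change, and O1-C7 reaches half of its change at 66% of that stretch. The path runs in one stage.

Back at the same two pairs of atoms, C2 with C3 and O1 with C7, on the product side of the saddle point: 99% into the stretch of the path in which the bonds change, the electronic energy at B3LYP-D3(BJ)/def2-SVP in the gas phase stands at 17.0 kcal/mol below the complex of the two partners; C2-C3 is 1.56 Å long (bond order 0.97), O1-C7 is 1.56 Å long (0.87).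

The point at 99% of that stretch is not the path's end: its energy stands 9.3 kcal/mol above the minimum at the product end of the path. The path as a whole has a -26.3 kcal/mol reaction energy in electronic energy between the minima at the two ends of the path at B3LYP-D3(BJ)/def2-SVP in the gas phase.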